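`C[C:7](N(N)C[N:6]=[CH2:5])([NH2:8])[NH2:1]`

C7 carries four groups as drawn: a methyl group, the amino nitrogen N8, the amino nitrogen N1 with its hydrogen H1, and a nitrogen that bears an amino group of its own. This nitrogen is joined through a methylene carbon to N6, and N6 holds a double bond to the terminal carbon C5. The reaction as drawn is `C[C:7](N(N)C[N:6]=[CH2:5])([NH2:8])[NH2:1]>>[H]/[N:1]=[C:7](\C)N(N)C[N:6]([CH3:5])[NH2:8]`. C5-H1 and N6-N8 form, while N1-H1 and C7-N8 break; C7-N1 rises to a double bond and C5-N6 drops to a single bond. H1, N1, C7, N8, N6 and C5 make up the ring of six atoms at the transition state.

What would one expect from these structures? The forecaster reasoned that N6-N8 would join two nitrogens with lone pairs and that neither would be a natural electrophile. It reasoned that a hydrogen on nitrogen would have to be delivered to carbon, and that these two demands should make the barrier high. The forecaster expected the heavy atoms to lead, with N8 swinging toward N6 first. H1 should finish its move to C5 only after attack at N6 had weakened the double bond there. The transition state would then lie past the midpoint, with H1 still largely on N1. A distinct second phase should then finish the hydrogen transfer.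

Each of these claims needs checking against the path. Barriers are counted from the minimum at the reactant end of the path; unless something else is named they are given in electronic energy, in the gas phase, at B3LYP-D3(BJ)/def2-SVP. Throughout, the charges are IAO charges and the bond orders are of Wiberg's kind, in the IAO basis.

Where is H1 on the climb, and where is N8? 25% into the stretch of the path in which the bonds change, the electronic energy at B3LYP-D3(BJ)/def2-SVP in the gas phase stands at 77.0 kcal/mol above the minimum at the reactant end of the path; C5-H1 is 1.40 Å long (bond order 0.41), N6-N8 is 1.86 Å long (0.49), N1-H1 is 1.34 Å long (0.50), C7-N8 is 1.53 Å long (0.87). Where does the transition state lie? The transition state lies at 28% of the stretch of the path in which the bonds change. The blind forecast that the transition state would be late does not hold: the four forming and breaking bonds have made 49% of their change in bond order at the transition state, on average: by that measure (under 40% early, over 60% late) it is central; where it lies on the way, in per cent of the stretch, is another measure. What of C5-H1, N6-N8 and N1-H1 at that saddle point? C5-H1, N6-N8 and N1-H1 are about equally far along at the transition state.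

How high does this saddle point stand? The computed climb comes to an 85.0 kcal/mol barrier in electronic energy above the minimum at the reactant end of the path at ωB97M-V/def2-TZVP//B3LYP-D3(BJ)/def2-SVP in the gas phase. Set beside it is a 79.2 kcal/mol barrier in electronic energy above the minimum at the reactant end of the path at B3LYP-D3(BJ)/def2-SVP in the gas phase. The blind forecast of 50.0 kcal/mol for the barrier in electronic energy above the minimum at the reactant end of the path at B3LYP-D3(BJ)/def2-SVP in the gas phase was 29.2 kcal/mol too low.

In what sequence do N6-N8 and N1-H1 change? The blind forecast that N6-N8 would change before N1-H1 along the path does not hold: along the path N6-N8 and N1-H1 change together. And how does C7-N8 stand to N1-H1? Along the path C7-N8 lags behind N1-H1. Bond by bond, N1-H1 is half changed at 26% of the stretch of the path in which the bonds change, and C7-N8 is half changed at 57% of that stretch. How many stages does the path have? The blind forecast that the path would run in two stages does not hold: the path runs in one stage.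

What remains of N1-H1 and C7-N8 further along? 77% into the stretch of the path in which the bonds change, the electronic energy at B3LYP-D3(BJ)/def2-SVP in the gas phase stands at 42.7 kcal/mol above the minimum at the reactant end of the path; C5-H1 is 1.09 Å long (bond order 0.91), N6-N8 is 1.45 Å long (0.99), N1-H1 is 2.04 Å long (0.04), C7-N8 is 2.01 Å long (0.26). At 77% of that stretch the path is not yet at its end: the energy there lies 41.1 kcal/mol above the minimum at the product end of the path. The calculation gives a 1.6 kcal/mol reaction energy in electronic energy between the minima at the two ends of the path at B3LYP-D3(BJ)/def2-SVP in the gas phase.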